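Student: How far apart do the two calculated barriers of this step lie, does the step go with others of its kind, and what do I allow for on a next one?

Tutor: The bonds to make and break can be read from `[H]/N=[CH:6]/C(=C)C.[H]/N=[C:8](\C)[NH2:3]>>[H]/N=[CH:8]/C.[H]/N=[C:6](/C(=C)C)[NH2:3]`: C8-H6 and N3-C6 form, while C6-H6 and C8-N3 break. This step is classed by the bonds that change in it: a carbon-hydrogen bond forms, a carbon-nitrogen bond forms, a carbon-hydrogen bond breaks and a carbon-nitrogen bond breaks; the other members are steps that start from two molecules, taken from a public data set and computed anew, that share this pattern. Membership goes by the changing bonds and by which of them share an atom, not by what else the molecules bear; the largest member has 9 non-hydrogen atoms.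

The first reactant is an imine. Its carbon, C6, carries a double bond to a nitrogen that bears one hydrogen, the hydrogen H6, and a carbon with a methylene end and a methyl group. The second reactant is an amidine. Its carbon, C8, carries a double bond to a nitrogen that bears one hydrogen, a methyl group and the amino nitrogen N3, which bears two hydrogens. At the saddle point the reacting atoms make up a ring of four atoms. In the products, C8 bears the former H6 with its methyl group and its imine nitrogen, and C6 bears N3 as an amino group with its imine nitrogen and the carbon with the methylene end.

The geometries come from B3LYP-D3(BJ)/def2-SVP; the barriers, electronic energies in the gas phase, count from the separated molecules. +7.2 kcal/mol: by so much this step's barrier moves from B3LYP-D3(BJ)/def2-SVP, 73.4 kcal/mol, to ωB97M-V/def2-TZVP, 80.6 kcal/mol. For that change the class's median is +6.6 kcal/mol over 60 steps computed alike; eight of ten lie between +4.9 kcal/mol and +11.8 kcal/mol; this step lies inside that span. The barrier at ωB97M-V/def2-TZVP of a next step computed alike is estimated by its barrier at B3LYP-D3(BJ)/def2-SVP with the class's median added, give or take 5.2 kcal/mol: the sum lay that near in eight of ten or more of the steps counted. If nothing is added, this step's barrier at B3LYP-D3(BJ)/def2-SVP is 7.2 kcal/mol off the one at ωB97M-V/def2-TZVP; adding the median gives 80.0 kcal/mol and leaves 0.6 kcal/mol: within the allowance. The 60 steps counted include this step.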